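The forecaster's first thought on seeing `FC(F)(F)c1ccc(/[N:6]=[CH:8]/[CH:3]=[CH:1]\[CH3:4])cc1>>FC(F)(F)c1ccc([NH:6]/[CH:8]=[CH:3]\[CH:1]=[CH2:4])cc1` was that the bond from H4 to the methyl carbon C4 would be the costly one.

What does the drawing itself say? A benzene ring carries the trifluoromethyl group and, opposite it, N6. N6 is doubly bonded to C8, C8 is singly bonded to C3, C3 is doubly bonded to C1, and C1 holds the methyl carbon C4, which bears H4. In the product the former H4 stands on N6. H4-N6 forms and H4-C4 breaks, while C4-C1 rises to a double bond, C3-C8 rises to a double bond, C1-C3 drops to a single bond and C8-N6 drops to a single bond. As drawn, from left to right, this step is a [1,5] sigmatropic shift of hydrogen from a methyl group, cis to the imine carbon and facing the lone pair of nitrogen, to the nitrogen of a 1-azadiene, giving a dienamine.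

What should the climb cost? The forecaster reasoned that the carbon-hydrogen bond would be largely broken while the nitrogen-hydrogen bond would be only partly made. It thought the chain would also have to give up some conjugation as it closed on itself. The forecaster expected the nitrogen end to help, with its electronegativity and a lone pair well placed to bind the hydrogen. The forecaster judged that the aryl ring would make N6 slightly less willing to accept it, but that the ring would also stabilize the product. A small entropic cost was expected for a step inside one molecule. The forecaster concluded with one figure for the barrier in free energy.

How long should the two bonds to H4 be at the saddle point? The forecaster guessed a stretched length for each of them.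

Where should the saddle point stand on the path? The forecaster reasoned that the step would trade a carbon-nitrogen double bond for a carbon-carbon double bond and a carbon-hydrogen bond for a nitrogen-hydrogen bond. The dienamine was thought to lie slightly above the imine. The forecaster inferred that the transition state would be central.

How high, then, is the climb in the calculation? Unless something else is named, an energy here is a free energy (low modes after Grimme, 1 M) at ωB97M-V/def2-TZVP on geometries from B3LYP-D3(BJ)/def2-SVP in the gas phase and a barrier is counted from the minimum at the reactant end of the path. For this step the calculation finds a barrier that comes to 27.2 kcal/mol in free energy (low modes after Grimme, 1 M) above the minimum at the reactant end of the path at ωB97M-V/def2-TZVP//B3LYP-D3(BJ)/def2-SVP in the gas phase. The blind forecast of 32.0 kcal/mol for the barrier in free energy (low modes after Grimme, 1 M) above the minimum at the reactant end of the path at ωB97M-V/def2-TZVP//B3LYP-D3(BJ)/def2-SVP in the gas phase was 4.8 kcal/mol too high. Next comes a reaction energy that comes to 2.3 kcal/mol in free energy (low modes after Grimme, 1 M) between the minima at the two ends of the path at ωB97M-V/def2-TZVP//B3LYP-D3(BJ)/def2-SVP in the gas phase.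

What do the two bonds to H4 measure? On the carbon side the optimised structure has H4-C4 measuring 1.10 Å at the reactant end of the path, then H4-C4 measuring 1.39 Å at the transition state. The forecast of 1.40 Å for H4-C4 was 0.01 Å too long, which counts as a hit. On the nitrogen side the computed path has H4-N6 measuring 1.02 Å at the product end of the path, and the saddle point has H4-N6 measuring 1.34 Å at the transition state. The forecast of 1.30 Å for H4-N6 was 0.04 Å too short, which counts as a hit.

What motion carries the molecule across the saddle point? The computed vibrations there include a single imaginary frequency of 1836i cm-1. H4-N6 makes up 53% of the stretching of the two forming and breaking bonds in the imaginary mode, and H4-C4 makes up 47% of the stretching of the two forming and breaking bonds in the imaginary mode. Along the path the bonds change in one stage.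

What has happened to the charges on the atoms that take part in the transfer? By bond order is meant the Wiberg bond order in the IAO basis, by charge the IAO charge, at B3LYP-D3(BJ)/def2-SVP. For the migrating atom the calculation has H4 with a charge of 0.16 e at the reactant end of the path and H4 with a charge of 0.21 e at the transition state. The carbon it leaves comes with C4 with a charge of -0.39 e at the reactant end of the path and C4 with a charge of -0.45 e at the transition state. The nitrogen that receives it comes with N6 with a charge of -0.27 e at the reactant end of the path and N6 with a charge of -0.24 e at the transition state.

How far have the bonds come at the saddle point? The two bonds to H4 show H4-N6 with a bond order of 0.43 and H4-C4 with a bond order of 0.45. Along the chain the same structure has C4-C1 with a bond order of 1.36 and C3-C8 with a bond order of 1.36. Beside them stand C1-C3 with a bond order of 1.47 and C8-N6 with a bond order of 1.48. H4-N6 stands at 48% of its change in bond order, and H4-C4 stands at 52% of its change in bond order. The two forming and breaking bonds have made 50% of their change in bond order on average. The blind forecast that the transition state would be central holds: the saddle point is central.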